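`N#CC/[CH:9]=[S+:6]/[O-:3].CC(C)(C)[C:4]#[CH:1]`

Start at C9 in `N#CC/[CH:9]=[S+:6]/[O-:3]`. It carries one hydrogen and a cyanomethyl group, so a methylene stands between C9 and the cyano group, and its double bond goes to S6. S6 carries O3, with a formal plus charge drawn on S6 and a formal minus charge on O3. The cyanomethyl group is drawn trans to O3 across that double bond. This molecule is a sulfine, also called a thiocarbonyl oxide.

The other molecule, `CC(C)(C)[C:4]#[CH:1]`, is tert-butylacetylene, a terminal alkyne. C1 is the end carbon of the triple bond and bears one hydrogen. C4 is the inner carbon and bears the tert-butyl group, three methyl groups on one quaternary carbon.

Two bonds form: C9-C1 forms between the sulfine carbon and the hydrogen-bearing end of the alkyne, and O3-C4 forms between the sulfine oxygen and the carbon with the tert-butyl group. C9-S6 drops to a single bond, and C1-C4 drops to a double bond. At the saddle point the reacting atoms form a ring of five atoms.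

The product is `CC(C)(C)[C:4]1=[CH:1][C@H:9](CC#N)[S:6][O:3]1`. It contains a five-membered ring. Walking round it gives O3, C4, C1, C9, S6 and back to O3. The tert-butyl group ends up on C4, which is bonded to O3 and shares the ring's carbon-carbon double bond with C1. C1 keeps its hydrogen. C9 keeps its hydrogen and the cyanomethyl group, and it is a stereocentre, drawn with one definite configuration. The cyano group stays at the end of the methylene, outside the ring. S6 stands between C9 and O3, and the product is drawn neutral, with both formal charges gone.

A card of this reaction's class is counted over 44 reactions that we have computed ourselves, each with a path that joins its two ends; each is, as drawn, a 1,3-dipolar cycloaddition of a sulfine (a thiocarbonyl oxide) to an alkyne; all of them are computed here along the path that bonds the substituted carbon of the alkyne to the oxygen end of the dipole, and vary in the group trans to the oxygen on the thiocarbonyl S-oxide's hydrogen-bearing carbon and in the group on the triple bond. A barrier counts from the separated molecules; all energies are electronic, at ωB97M-V/def2-TZVP//B3LYP-D3(BJ)/def2-SVP in the gas phase. The card's barriers have a median of 17.9 kcal/mol; eight of ten lie between 15.9 kcal/mol and 20.4 kcal/mol. How far such an estimate carries, the members show: left out in turn and given the median of the others, they are missed by 1.3 kcal/mol on the mean; for 75% of them the estimate lies within two kcal/mol. For this reaction the estimate, the median of the other members, is 17.9 kcal/mol. Computed for this reaction itself, the barrier is 18.0 kcal/mol. Among the card's barriers this one lies inside the span that holds eight of ten. At 0.1 kcal/mol too low, the estimate's miss is smaller than the card's mean error of 1.3 kcal/mol. At the saddle point, for C9-C1 the card's middle eight tenths run from 2.06 Å to 2.24 Å, the card's estimate is 2.09 Å, the calculated length 2.14 Å; for O3-C4 the card's middle eight tenths run from 2.13 Å to 2.42 Å, the card's estimate is 2.35 Å, the calculated length 2.39 Å. As judged by how far its bonds have changed, the saddle point is early.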